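The question is this: for the step `C[C:9](C)=[S+:4][O-:5].C[C:2]#[C:6]c1ncco1>>C[C:9]1(C)[S:4][O:5][C:2](C)=[C:6]1c1ncco1`, how high is the barrier, how long are the two forming bonds at the transition state, and where on the path does that transition state stand?

The forecaster's first thought on seeing these structures was that the sulfine should be a reluctant reaction partner and that a disubstituted alkyne should be a modest one. The step drawn here, read from left to right, is a 1,3-dipolar cycloaddition of a sulfine (a thiocarbonyl oxide) to an alkyne. Partner A is `C[C:9](C)=[S+:4][O-:5]`, which bears S4, O5 and C9, and partner B is `C[C:2]#[C:6]c1ncco1`, which bears C2 and C6.

As drawn, C9 carries two methyl groups and is doubly bonded to S4, and S4 carries O5. In partner B the triple bond joins C6, which bears the oxazole ring, to C2, which bears a methyl group. The drawn product requires two new bonds: C9-C6 forms and O5-C2 forms, and a ring of five atoms closes through C9, S4, O5, C2 and C6. C9-S4 drops to a single bond, and C6-C2 is drawn as a double bond in the product.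

From these structures the forecaster reasoned that two neutral partners and a moderately polarised dipole would meet largely under orbital control. It expected the two methyl groups on C9 to raise the cost of pyramidalising that carbon. The forecaster thought the oxazole ring on C6 would withdraw electron density by conjugation. It expected the methyl group on C2 to enrich that carbon mildly. The forecaster inferred its figure for the barrier from these considerations.

The forecaster argued that the carbon end of the sulfine would be the more nucleophilic end (probably a mistake, as in a sulfine that is usually the oxygen) and would lead. It expected C9-C6 to be the shorter forming bond at the transition state, and it expected O5-C2 to trail. The forecaster pictured two new bonds part-way formed and a triple bond only partly bent at that point. It concluded that the transition state would stand central on the path.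

Now the calculation. The level is ωB97M-V/def2-TZVP//B3LYP-D3(BJ)/def2-SVP in the gas phase and the energies are given in free energy (harmonic, 1 atm), unless something else is named; a barrier is counted from the complex of the two partners. The saddle point has a single imaginary frequency of 404i cm-1. Along the path the bonds change in one stage.

The frontier orbitals come next. On one side stand the HOMO of partner A at -6.4 eV at B3LYP-D3(BJ)/def2-SVP and the LUMO of partner A at -1.8 eV at B3LYP-D3(BJ)/def2-SVP. On the other side stand the HOMO of partner B at -6.4 eV at B3LYP-D3(BJ)/def2-SVP and the LUMO of partner B at -1.0 eV at B3LYP-D3(BJ)/def2-SVP. The gap from the HOMO of partner B to the LUMO of partner A at B3LYP-D3(BJ)/def2-SVP, 4.7 eV, is smaller than the gap from the HOMO of partner A to the LUMO of partner B at B3LYP-D3(BJ)/def2-SVP, 5.4 eV.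

How high is the climb to the saddle point? On the geometries optimised at B3LYP-D3(BJ)/def2-SVP, the saddle point's and those of the minima on both sides, the barrier in free energy (harmonic, 1 atm) above the complex of the two partners in the gas phase comes to 25.2 kcal/mol at B3LYP-D3(BJ)/def2-SVP, 24.4 kcal/mol at B3LYP-D3(BJ)/6-31G(d), 29.1 kcal/mol at PBE0-D3(BJ)/def2-TZVP, 29.9 kcal/mol at ωB97X-D/6-311+G(d,p) and 31.1 kcal/mol at ωB97M-V/def2-TZVP. The blind forecast of 23.0 kcal/mol for the barrier in free energy (harmonic, 1 atm) above the complex of the two partners at ωB97M-V/def2-TZVP//B3LYP-D3(BJ)/def2-SVP in the gas phase came out 8.1 kcal/mol too low. The step as a whole comes with a reaction energy in free energy (harmonic, 1 atm) between the minima at the two ends of the path at ωB97M-V/def2-TZVP//B3LYP-D3(BJ)/def2-SVP in the gas phase that comes to -38.1 kcal/mol.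

The geometry of the saddle point answers the question about the two lengths. Take the bond from C9 to C6: the optimised structure has C9-C6 at 2.38 Å at the transition state. The forecast of 2.25 Å for C9-C6 came out 0.13 Å too short, which counts as a hit. In the finished ring the same pair of atoms stands with C9-C6 at 1.53 Å at the product end of the path.

The oxygen end of the new ring is the other bond to ask about. Here the saddle point has O5-C2 at 2.02 Å at the transition state. The forecast of 2.40 Å for O5-C2 came out 0.38 Å too long. The forecast that C9-C6 would be the shorter forming bond does not hold: O5-C2 is the shorter one. The finished ring has O5-C2 at 1.35 Å at the product end of the path.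

What remains is the position of the saddle point on the path, and for that the electronic structure is needed. By bond order is meant the Wiberg bond order in the IAO basis, by charge the IAO charge, at B3LYP-D3(BJ)/def2-SVP. The two forming bonds show a C9-C6 bond order of 0.27 at the transition state and an O5-C2 bond order of 0.35. The other three ring bonds show a C9-S4 bond order of 1.34, a C6-C2 bond order of 2.30 and an S4-O5 bond order of 1.11. On the oxygen, the path carries O5 with a charge of -0.82 e at the reactant end of the path and O5 with a charge of -0.70 e at the transition state.

The motion across the saddle point involves both new bonds: of the stretching of the two forming bonds in the imaginary mode, C9-C6 makes up 44%, and of the stretching of the two forming bonds in the imaginary mode, O5-C2 makes up 56%. Measured against the whole path, C9-C6 stands at 28% of its change in bond order at the transition state, and O5-C2 stands at 32% of its change in bond order. The two forming bonds have made 30% of their change in bond order on average, with a synchronicity of 0.94 at the transition state. O5-C2 and C9-C6 are about equally far along at the transition state. The blind forecast that the transition state would be central does not hold: the transition state is early.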